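Two carbonyl groups stand next to the reacting atoms in `CC(=O)[C:6]#[N+:2][O-:1].C/[CH:8]=[CH:4]/C=O>>CC(=O)[C:6]1=[N:2][O:1][C@H:8](C)[C@H:4]1C=O`: an acetyl group on C6 of `CC(=O)[C:6]#[N+:2][O-:1]`, and a formyl group on C4 of `C/[CH:8]=[CH:4]/C=O`, whose other alkene carbon, C8, carries a methyl group. As drawn, from left to right, this step is a 1,3-dipolar cycloaddition of a nitrile oxide to an alkene. In the nitrile oxide, C6 is triple-bonded to N2, which carries a formal positive charge, and N2 is bound to O1, which carries a formal negative charge. The alkene, crotonaldehyde, is drawn with its methyl and formyl groups trans across the double bond between C8 and C4. C6-C4 forms between the nitrile oxide carbon and the carbon bearing the formyl group, and O1-C8 forms between the oxygen and the carbon bearing the methyl group. C4-C8 drops to a single bond, and the link between C6 and N2, triple as drawn in the reactant, is a double bond in the product `CC(=O)[C:6]1=[N:2][O:1][C@H:8](C)[C@H:4]1C=O`. That structure has no formal charges on N2 and O1, and its five-membered ring holds C6, N2, O1, C8 and C4. C8 and C4 are stereocentres there, each bearing one hydrogen. Every structure stays as optimised in the gas phase; a solvent model changes the energy alone; barriers are told in electronic energy, at B3LYP-D3(BJ)/def2-SVP; the zero of every barrier is the separated molecules. From the gas phase to a conductor-like polarizable continuum model of acetonitrile this step's barrier goes from 5.4 kcal/mol to 7.6 kcal/mol; that makes a shift of +2.2 kcal/mol. Among the steps counted for the class, 1,540 in all, this change of medium moves the barrier by +1.6 kcal/mol in the median; +0.8 kcal/mol to +3.0 kcal/mol covers eight of ten steps; this step belongs to those counted and lies within that span. For a further step that belongs to this class, add 1.6 kcal/mol to the value in the gas phase, and the result estimates that step's barrier in the conductor-like model of acetonitrile; the margin that goes with the estimate is 1.4 kcal/mol, the span's greatest distance from the median; the margin is as wide as the shift scatters in the class and says nothing of a model's accuracy; with 1.4 kcal/mol of margin on 1.6 kcal/mol, eight cases of ten share the sign of the shift, while its size runs from +0.8 kcal/mol to +3.0 kcal/mol. With this step's own numbers the rule reads 5.4 kcal/mol plus 1.6 kcal/mol, or 7.0 kcal/mol, while the conductor-like model of acetonitrile gives 7.6 kcal/mol, a distance of 0.6 kcal/mol, inside the margin; the barrier in the gas phase, left as it is, lies 2.2 kcal/mol from the value computed in the conductor-like model of acetonitrile.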